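`CC[CH:6]=[N+:5]=[N-:9].COC[C:1]#[C:4]C`

Which groups sit on the reacting atoms? On C6 of `CC[CH:6]=[N+:5]=[N-:9]` stand an ethyl group and one hydrogen, and C6 is double-bonded to N5, which carries the positive formal charge; the terminal N9 carries the negative one. In the alkyne `COC[C:1]#[C:4]C`, C1 bears a methoxymethyl group, with a methylene carbon between C1 and the ether oxygen, and C4 bears a methyl group.

The step as drawn is `CC[CH:6]=[N+:5]=[N-:9].COC[C:1]#[C:4]C>>CC[C@H:6]1[N:5]=[N:9][C:4](C)=[C:1]1COC`.

The step drawn here, read from left to right, is a 1,3-dipolar cycloaddition of a diazo compound to an alkyne.

Which new bonds form? Two: C6-C1 joins the ethyl-bearing carbon to the carbon with the methoxymethyl group, and N9-C4 joins the terminal nitrogen to the carbon with the methyl group.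

What becomes of the bonds already present? C6-N5 drops to a single bond. C1-C4, a triple bond in the alkyne, is a double bond in the product. The formal charges on N5 and N9 are gone.

What does the product contain? It holds a five-membered ring of C6, N5, N9, C4 and C1. C6 is a stereocentre there, with four different neighbours: hydrogen, the ethyl group, C1 and N5.

Every structure stays as optimised in the gas phase; a solvent model changes the energy alone; barriers are heights above the separated molecules; barriers are told in electronic energy, at B3LYP-D3(BJ)/def2-SVP.

In the gas phase this step's barrier is 11.0 kcal/mol; in a conductor-like polarizable continuum model of toluene it is 11.7 kcal/mol, a shift of +0.7 kcal/mol with the change of medium.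

With 739 steps of this class counted, this change of medium moves the barrier by +1.0 kcal/mol in the median; +0.1 kcal/mol to +1.7 kcal/mol covers eight of ten steps; this step belongs to those counted and lies within that span.

Turning to a further step of this class, its barrier in the gas phase plus 1.0 kcal/mol stands for the one in the conductor-like model of toluene, plus or minus 0.9 kcal/mol, the span's greatest distance from the median; such a margin leaves the continuum model's own error aside; more than half of the median shift is margin here (0.9 kcal/mol of 1.0 kcal/mol): the direction carries to a further step, the size much less so.

Taking this step as the case, 11.0 kcal/mol plus 1.0 kcal/mol is 12.0 kcal/mol, and the calculation in the conductor-like model of toluene has 11.7 kcal/mol, a distance of 0.3 kcal/mol, inside the margin; the barrier in the gas phase, left as it is, lies 0.7 kcal/mol from the value computed in the conductor-like model of toluene.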